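The reactant is an open chain built around a tertiary amine nitrogen that carries three groups: a formamidine-type carbon bearing an imine nitrogen, a methyl group, and a methine carbon that holds a further methyl group and a diazene unit ending in an N-H bond. The labelled reaction is `[H]/N=C\[N:4]([CH3:3])[CH:5](C)/[N:9]=[N:8]/[H]>>[H]/N=C\[N:4]=[CH2:3].C/[CH:5]=[N:9]/[NH2:8]`. The chain splits into two molecules, an azadiene with a terminal methylene and the hydrazone of acetaldehyde. N8-H3 forms, while H3-C3 and C5-N4 break; the reacting atoms form a ring of six atoms at the transition state. In the calculation, at the product end of the path the product molecules lie side by side in one complex.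

In e, and in the order reactant end of the path, transition state, product end, the named atoms bear these IAO charges, at B3LYP-D3(BJ)/def2-SVP: H3 0.12, 0.21, 0.22; C3 -0.28, -0.27, -0.10; N4 -0.19, -0.14, -0.23; C5 0.10, 0.09, -0.01; N9 -0.14, -0.26, -0.17; N8 -0.27, -0.33, -0.39. N9 is the inner nitrogen of the diazene unit, bonded to the methine carbon C5 on one side and to the terminal nitrogen N8 on the other; the largest shift toward negative charge among the named atoms on the way to the transition state is N9's: 0.12 e.

Bond by bond, the Wiberg order (IAO basis, at B3LYP-D3(BJ)/def2-SVP) at these three places: N8-H3 0.00, 0.81, 0.90; H3-C3 0.95, 0.10, 0.00; C5-N4 0.99, 0.63, 0.01; C3-N4 1.00, 1.46, 1.95; C5-N9 0.95, 1.27, 1.83; N8-N9 1.97, 1.23, 1.13. N8-H3 joins the terminal diazene nitrogen to a hydrogen of the methyl group on the amine nitrogen, and C5-N4 is the link between the methine carbon and that amine nitrogen; at the transition state N8-H3, which forms, has gone through 90% of its change in bond order, the most among the bonds that form or break, and C5-N4, which breaks, through 37%, the least. A synchronicity of 1 would mean that the bonds that form or break (N8-H3, H3-C3 and C5-N4) have all gone through the same share of their change in bond order at the transition state; it is 0.76, and the bonds that only change their order are not counted in it. The vibration that carries the ring of reacting atoms over the saddle point involves the hydrogen H3 between C3 and N8 as well as the carbon-nitrogen link at the opposite side of the ring, and C5-N4 makes up 58% of the stretching of the three forming and breaking bonds in the transition state's imaginary mode (389i cm-1): the largest share. N9 sits inside the ring between N8 and C5, one atom away from each of the two bonds just singled out: neither N8-H3 nor C5-N4 ends at N9. For the fragmentation of the amine chain into the azadiene and the hydrazone, the computed path shows a 47.4 kcal/mol barrier in electronic energy above the minimum at the reactant end of the path at ωB97M-V/def2-TZVP//B3LYP-D3(BJ)/def2-SVP in the gas phase.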